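The forecaster thought first of a ring closure: a carbanion-like end of a dipole should reach across to the end of a vinyl group. I lay out the structures for myself. The open form is `O[C:6](=[N+:3]=[CH-:4])[CH:1]=[CH2:8]`. The ring is `O[C:6]1=[CH:1][CH2:8][CH:4]=[N:3]1`. C6 carries the hydroxyl group, the vinyl group through C1, and N3. N3 carries C4, which bears the formal negative charge. C8 is the methylene end of the vinyl group. The one new bond is C8-C4, which forms. As drawn, C8-C1 drops to a single bond. C6-C1 rises to a double bond. C6-N3 drops to a single bond. Nothing breaks. The product ring has five members.

Now the reasoning toward the guesses. The forecaster reasoned that the price would lie in bending the dipole at N3 and in turning the vinyl group toward C4. It thought that making the new bond would add no great penalty of its own. The forecaster argued that the hydroxyl group should push density toward C4, and it thought that this would also steady the open form somewhat. The forecaster assumed that a dipole of this kind would start high in energy and that the new sigma bond would pay back a lot. It expected a release of energy on closure, and it reasoned that the saddle point should therefore come early. The forecaster pictured a long C8-C4 contact there, with the dipole expected to be still largely intact.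

I turn to the optimised saddle point. The reacting atoms form a ring of five atoms there, and the structure has a single imaginary frequency of 379i cm-1. I ask about the new bond. The geometry shows C8-C4 measuring 2.48 Å at the transition state, against C8-C4 measuring 1.50 Å at the product end of the path. On this distance, the blind forecast of 2.30 Å for C8-C4 at the transition state is 0.18 Å shorter than the calculated value.

Next, how far have the bonds come? A convention: by bond order is meant the Wiberg bond order in the IAO basis, by charge the IAO charge, at B3LYP-D3(BJ)/def2-SVP. The analysis has C8-C4 with a bond order of 0.30 at the transition state and C8-C1 with a bond order of 1.63. Around the other side of the ring I find C6-C1 with a bond order of 1.24 and C6-N3 with a bond order of 1.39. In terms of progress, C8-C4 has made 23% of its change in bond order. I also note that along the path the bonds change in one stage. The blind forecast that the transition state would be early holds: the transition state is early.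

Then the energies. I fix the bookkeeping: barriers are counted from the minimum at the reactant end of the path; unless something else is named they are given in electronic energy, in the gas phase, at ωB97M-V/def2-TZVP//B3LYP-D3(BJ)/def2-SVP. Closure comes with a -55.6 kcal/mol reaction energy in electronic energy between the minima at the two ends of the path at ωB97M-V/def2-TZVP//B3LYP-D3(BJ)/def2-SVP in the gas phase. I commit to the climb now. On the optimisation level itself there is a barrier of 9.5 kcal/mol in electronic energy above the minimum at the reactant end of the path at B3LYP-D3(BJ)/def2-SVP in the gas phase. A second functional yields a barrier of 10.1 kcal/mol in electronic energy above the minimum at the reactant end of the path at M06-2X/def2-TZVP//B3LYP-D3(BJ)/def2-SVP in the gas phase. The reference value is a barrier of 7.9 kcal/mol in electronic energy above the minimum at the reactant end of the path at ωB97M-V/def2-TZVP//B3LYP-D3(BJ)/def2-SVP in the gas phase. For the height of the climb, the blind forecast of 13.0 kcal/mol for the barrier in electronic energy above the minimum at the reactant end of the path at ωB97M-V/def2-TZVP//B3LYP-D3(BJ)/def2-SVP in the gas phase lies 5.1 kcal/mol over the calculated value.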